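Two groups mark the three-carbon chain in `Cl/[CH:2]=[CH:1]/[CH2:5][SiH3:9]>>Cl[C@@H:2]([SiH3:9])[CH:1]=[CH2:5]`: a chlorine on C2 and a silyl group on C5, with C1 between them bearing one hydrogen. In the reactant C2 and C1 share the double bond, which is drawn with the chlorine and C5 on opposite sides. C5 is a saturated carbon carrying two hydrogens and the silicon, so the reactant is an allylsilane with a chlorine on the far alkene carbon. The silicon carries three hydrogens and is bonded to one carbon of the chain on each side of the arrow. On the left, Si9 is attached to C5. On the right, Si9 is attached to C2, the carbon that holds the chlorine.

Reading across the arrow, Si9-C2 forms and Si9-C5 breaks, so one bond of each kind changes at the silicon. In the carbon chain, C5-C1 rises to a double bond and C1-C2 drops to a single bond. The double bond therefore stands at the end of the chain that has lost the silicon, and C5 appears as the methylene end of a vinyl group. C2, C1 and C5 stay linked as a chain on both sides of the arrow, and the chlorine stays on C2. The product is again an allylsilane. Its C2 bears four different groups: hydrogen, chlorine, silyl and vinyl. That makes C2 a stereocentre, drawn with one configuration, whereas the reactant has no tetrahedral stereocentre.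

How high is the saddle point that links these two structures?

Energies are electronic, at B3LYP-D3(BJ)/def2-SVP; the barrier is counted from the minimum at the reactant end of the path; each number in a solvent rests on single points at the gas-phase geometries and is set against the gas phase; 0.5 kcal/mol or less counts as about the same. For the transfer of silicon from C5 to C2, the calculation gives a barrier of 52.1 kcal/mol in the gas phase. With the conductor-like model, acetonitrile lowers the barrier by 0.5 kcal/mol; toluene lowers it by 0.3 kcal/mol: both count as about the same as in the gas phase. With SMD, acetonitrile lowers the barrier by 0.5 kcal/mol; toluene leaves it unchanged to the tenth of a kcal/mol: both count as about the same as in the gas phase. Which of the two continuum models is used, the conductor-like one or SMD, moves the barrier by no more than 0.5 kcal/mol for either solvent. Charges are IAO charges. The labelled atoms as drawn are the chain carbons C1, C2 and C5 and the silicon Si9, and at them Si9-C2 forms, Si9-C5 breaks, C5-C1 rises to a double bond and C1-C2 drops to a single bond. At the transition state the labelled atoms bear 0.19 e more charge, signs aside, than at the reactant end of the path. Of every 100 steps computed alike whose labelled atoms bear over 0.10 e more charge, signs aside, at the transition state, acetonitrile in the conductor-like model lowers the barrier in 62, leaves it about the same in 21 and raises it in 17: this step is one of the 21 with about the same barrier; in SMD acetonitrile leaves this step's barrier about the same.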